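`C/[C:8](=[N:9]/[N:2](C)N)[C:6](=O)O`

Look at the ring of four atoms in which everything changes: N2, C6, C8 and N9. In the reactant `C/[C:8](=[N:9]/[N:2](C)N)[C:6](=O)O` three of its sides are drawn as bonds. N2 is bonded to N9, N9 is doubly bonded to C8, and C8 carries the carboxylic acid carbon C6. What is missing? The side between N2 and C6.

Now read the products, `C[N:2](N)[C:6](=O)O` and `C[C:8]#[N:9]`. N2-C6 forms. C6-C8 breaks, and N2-N9 breaks as well. C8 and N9 are left as the nitrile of the second product. What sits around the ring? N2 bears a methyl group and an amino group, C8 bears a methyl group, and C6 keeps its carbonyl oxygen and its hydroxyl group on both sides of the arrow. You can see that the acid group is handed from carbon to nitrogen.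

How do the three bonds look at the saddle point, and which of them has changed by the greatest share?

The energies are electronic energies at B3LYP-D3/TZVP in the gas phase, each side as the set optimised it, each molecule on its own: the energies and the saddle point come from the RGD1 data set, which assigned the saddle point to this reaction with a trained classifier and reports no path followed from it at a DFT level. Ours are the bond orders (Wiberg, IAO basis) and the IAO charges, at B3LYP-D3(BJ)/def2-SVP on the set's geometries.

The optimised saddle point has lengths of 1.68 Å for N2-C6 and 1.73 Å for C6-C8 and 2.04 Å for N2-N9 at the transition state. How much bonding do these distances carry? The calculation finds an N2-C6 bond order of 0.68, and for the two breaking bonds the bond order of C6-C8 at the transition state, 0.58, is larger than that of N2-N9, 0.44. What about the fourth side of the ring? There you find a C8-N9 bond order of 2.16 at the transition state.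

Next, the shares of change. On the new bond and the carbon-carbon bond: at the transition state, N2-C6 is further along than C6-C8. In shares, N2-C6 has made 61% of its change in bond order at the transition state, and C6-C8 has made 38% of its change in bond order. On the bond between the two nitrogens: N2-N9 has made 58% of its change in bond order. Where does that place the saddle point between the two sides? Here the transition state is central.

How high is the climb? The computed result is a barrier of 54.8 kcal/mol above the reactant. How do the two sides compare? You get a reaction energy that comes to -22.7 kcal/mol. And the way back? It faces a 77.5 kcal/mol reverse barrier above the separate products.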